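At the reactant end of the path, before any bond has started to change, the molecule is `C=C/C=C\CC1OCCO1`, and at the product end it is `C/C=C\C=C/C1OCCO1`; with labels on the atoms that react, the step is `C1COC([CH2:5]/[CH:1]=[CH:9]\[CH:7]=[CH2:8])O1>>C1COC(/[CH:5]=[CH:1]\[CH:9]=[CH:7]/[CH3:8])O1`. The step drawn here, read from left to right, is a [1,5]-sigmatropic hydrogen shift.

Take the left-hand structure the way a synthetic chemist takes any substrate. There is a saturated five-membered acetal ring of two oxygen atoms and three carbons, and the one ring carbon that sits between the two oxygens carries a five-carbon side chain. Walk along that chain from the ring outward: C5, C1, C9, C7, C8. C5 is a methylene carbon, bonded to the acetal carbon on one side and to C1 on the other, and H5 is one of its two hydrogens. C1 and C9 share a double bond, drawn cis, with C5 and C7 on the same side. C9 and C7 share a single bond. C7 and C8 share a double bond, and C8 is the methylene end of the diene, carrying two hydrogens and no other group. C1, C9 and C7 each carry one hydrogen and no substituent. The two ring oxygens are bonded to the acetal carbon next to C5, and neither is bonded to C5 itself.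

Now the right-hand structure. The acetal ring is untouched and the five chain carbons stand in the same sequence. C8 carries three hydrogens, the former H5 among them, and is a methyl group at the outer end of the chain. C5 carries one hydrogen and is a double-bond carbon attached directly to the acetal carbon. Both double bonds of this product are drawn cis.

The bookkeeping is short. H5-C5 breaks and H5-C8 forms, and no carbon-carbon or carbon-oxygen bond is made or lost outright. The other four changes run along the chain: C5-C1 rises to a double bond, C1-C9 drops to a single bond, C9-C7 rises to a double bond, and C7-C8 drops to a single bond. So the diene moves one atom along the chain, from C1, C9, C7, C8 to C5, C1, C9, C7, towards the acetal ring.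

Counted from the minimum at the reactant end of the path, the energies are electronic, at B3LYP-D3(BJ)/def2-SVP in the gas phase; how far a bond has come is measured by the share made of its change in Wiberg bond order from end to end of the path. 35.2 kcal/mol is the barrier, +2.9 kcal/mol the reaction energy. The saddle point has H5-C8 at 1.41 Å (bond order 0.48) and H5-C5 at 1.45 Å (bond order 0.44). On the mean the two forming and breaking bonds have come 52% of their way at the saddle point; the 508 steps of its class computed alike show a median of 49%, eight of ten between 47% and 51%: this step lies at the upper edge of that span, within a point of its end. These steps split at their median reaction energy, -3.4 kcal/mol: the half with the lower reaction energies has its saddle points at a median of 49%, the other half at 50%: within a point of each other: in this class the two halves do not part; this step is of the half with the higher reaction energies. Three classes computed alike, in the order of their median reaction energies, each with that median and with the median of how far the bonds have come at its saddle points: a diimide reduction of an alkyne, 67 steps: -89.5 kcal/mol, 15%; a propargyl Claisen-type [3,3]-sigmatropic rearrangement to an allene, 120 steps: -24.9 kcal/mol, 38%; this step's class, 508 steps: -3.4 kcal/mol, 49%. Within 2 points of the median of this step's class: there lie eight of ten or more of its steps, and so much a next step of the class has to allow for.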